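What does the drawing actually commit us to? The reaction as drawn is `O=[c:2]1[o:3][c:6](C2OCCO2)[n:5][n:4]1C1CC1>>O=[C:2]=[O:3].C1COC([C:6]#[N+:5][N-:4]C2CC2)O1`. The reactant is a five-membered ring of C2, O3, C6, N5 and N4. C2 carries the exocyclic carbonyl oxygen and sits between O3 and N4. N4 carries a cyclopropyl group, and its ring neighbours are C2 and N5. C6 carries a dioxolane ring, attached through the carbon that stands between that ring's two oxygens, and its neighbours in the five-membered ring are O3 and N5. Two bonds of the reactant ring break, C6-O3 and N4-C2. C2 departs with O3 and the exocyclic oxygen as carbon dioxide, in which C2-O3 rises to a double bond. The other fragment, in which C6-N5 rises to a triple bond, keeps the chain C6, N5, N4, with the dioxolane ring on one end, the cyclopropyl group on the other, and formal charges on N5 and N4. As drawn, from left to right, this step is a loss of carbon dioxide from a 1,3,4-oxadiazol-2(3H)-one to a nitrile imine.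

Nothing in that drawing says what the step costs. So what has to be known? How high does the saddle point stand above the ring? Which energy is meant, counted from which zero? Does the figure stay put when the method changes on the same geometries, or when a continuum replaces the gas? And where does the path end?

Each of these questions needs a convention before it needs a figure. Here, the level is ωB97M-V/def2-TZVP//B3LYP-D3(BJ)/def2-SVP in the gas phase, the energies are given in electronic energy and a barrier is counted from the minimum at the reactant end of the path, unless something else is named. On that footing the calculation brings a 61.2 kcal/mol barrier at ωB97M-V/def2-TZVP//B3LYP-D3(BJ)/def2-SVP in the gas phase, in electronic energy, above the minimum at the reactant end of the path.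

A sceptic asks next what that figure owes to the method. The structures can stay fixed while only the energy evaluation changes. With the saddle point and the minima on both sides kept as optimised at B3LYP-D3(BJ)/def2-SVP, the barrier in electronic energy above the minimum at the reactant end of the path in the gas phase comes to 54.6 kcal/mol at B3LYP-D3(BJ)/def2-SVP, 61.0 kcal/mol at PBE0-D3(BJ)/def2-SVP, 60.0 kcal/mol at PBE0-D3(BJ)/def2-TZVP and 61.2 kcal/mol at ωB97M-V/def2-TZVP.

How far from the geometry's own level do the two other evaluations with a shift on record sit? With B3LYP-D3(BJ)/def2-SVP as the reference, PBE0-D3(BJ)/def2-SVP//B3LYP-D3(BJ)/def2-SVP gives a barrier, counted from the minimum at the reactant end of the path, that is 6.4 kcal/mol higher, in electronic energy in the gas phase. The second comparison keeps the functional and changes the basis set, and with B3LYP-D3(BJ)/def2-SVP as the reference, PBE0-D3(BJ)/def2-TZVP//B3LYP-D3(BJ)/def2-SVP gives a barrier, counted from the minimum at the reactant end of the path, that is 5.4 kcal/mol higher, in electronic energy in the gas phase.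

What about the surroundings? Two continuum models of each of two solvents are on hand. For the first solvent, the barrier, counted from the minimum at the reactant end of the path, falls by 2.4 kcal/mol on the way from the gas phase into a conductor-like polarizable continuum model of acetonitrile, at B3LYP-D3(BJ)/def2-SVP, in electronic energy. With its second model, the barrier, counted from the minimum at the reactant end of the path, falls by 1.9 kcal/mol on the way from the gas phase into the SMD (solvation model based on density) continuum model of acetonitrile, at B3LYP-D3(BJ)/def2-SVP, in electronic energy. For the other solvent, the barrier, counted from the minimum at the reactant end of the path, falls by 1.3 kcal/mol on the way from the gas phase into a conductor-like polarizable continuum model of toluene, at B3LYP-D3(BJ)/def2-SVP, in electronic energy. With its second model, the barrier, counted from the minimum at the reactant end of the path, moves by 0.8 kcal/mol on the way from the gas phase into the SMD (solvation model based on density) continuum model of toluene, at B3LYP-D3(BJ)/def2-SVP, in electronic energy: the two values count as about the same.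

Where does the step lead? The step carries a reaction energy of 39.3 kcal/mol at B3LYP-D3(BJ)/def2-SVP in the gas phase, in electronic energy, between the minima at the two ends of the path. It also carries a reaction energy of 45.7 kcal/mol at ωB97M-V/def2-TZVP//B3LYP-D3(BJ)/def2-SVP in the gas phase, in electronic energy, between the minima at the two ends of the path.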